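`C[C:5](C)=[S+:9][O-:7].C[C:4]#[C:3]Br`

Start with what sits on the reacting atoms. C5, the carbon of the carbon-sulfur double bond, carries two methyl groups in `C[C:5](C)=[S+:9][O-:7]` and two methoxymethyl groups in `COC[C:5](COC)=[S+:9][O-:7]`. The partner is the same in both members: `C[C:4]#[C:3]Br`, with a methyl group on C4 and the bromine on C3. Two bonds form, C5-C4 and O7-C3, and the product `C[C:4]1=[C:3](Br)[O:7][S:9][C:5]1(C)C` has a five-membered ring made of C5, S9, O7, C3 and C4. The change therefore sits directly on an atom that gains a bond, with the oxygen of each methoxymethyl group one carbon away from C5.

The forecaster reasoned that this oxygen would draw electron density away from C5. It expected C5 to be a poorer partner for the new bond to C4. The forecaster thought that the longer methoxymethyl groups would also stand in the way of the incoming alkyne. Both effects were expected to point the same way. The forecaster concluded that the methyl member would have the lower barrier. The forecaster guessed a definite size for the gap between the two barriers.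

The level is ωB97M-V/def2-TZVP//B3LYP-D3(BJ)/def2-SVP in the gas phase and the energies are given in electronic energy, unless something else is named; a barrier is counted from the separated molecules. On the direction of the effect, the blind forecast that the methyl member would have the lower barrier does not hold: the barrier in electronic energy above the separated molecules at ωB97M-V/def2-TZVP//B3LYP-D3(BJ)/def2-SVP in the gas phase for the methyl member, 26.4 kcal/mol, is higher than that for the methoxymethyl member, 22.9 kcal/mol. The blind forecast of 1.5 kcal/mol for the gap by which the methyl member would lie below the other, both barriers taken in electronic energy above the separated molecules at ωB97M-V/def2-TZVP//B3LYP-D3(BJ)/def2-SVP in the gas phase, came out 5.0 kcal/mol too large. Set side by side, the barrier in electronic energy above the separated molecules at ωB97M-V/def2-TZVP//B3LYP-D3(BJ)/def2-SVP in the gas phase of the methoxymethyl member lies 3.5 kcal/mol below that of the methyl member.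

Now to the two transition states. Bond orders are Wiberg bond orders in the IAO basis, at B3LYP-D3(BJ)/def2-SVP. The groups sit on C5, and the bond to ask about is C5-C4. Then comes O7-C3, at the other end of the alkyne. The two members are about the same in the mean share of their change in bond order that the two forming bonds have made, the share of its change in bond order that C5-C4 has made and the share of its change in bond order that O7-C3 has made, all at the transition state. In both cases, the transition state is early in both members. For the evenness of the two new bonds, the synchronicity at the transition state of the methoxymethyl member, 0.86, is smaller than that at the transition state of the methyl member, 0.98.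

At the end of the step, the reaction energy in electronic energy between the separate, relaxed molecules of the two sides at ωB97M-V/def2-TZVP//B3LYP-D3(BJ)/def2-SVP in the gas phase for the methyl member, -50.3 kcal/mol, is higher than that for the methoxymethyl member, -57.0 kcal/mol. Last comes the pair of barriers from the geometry optimisation itself: the barrier in electronic energy above the separated molecules at B3LYP-D3(BJ)/def2-SVP in the gas phase for the methoxymethyl member, 12.4 kcal/mol, is lower than that for the methyl member, 16.9 kcal/mol.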